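Start with the azomethine ylide, `C/[N+:3]([CH2-:7])=[CH:5]/C`. N3 carries a methyl group and the formal plus charge. On one side it is joined to C7, a methylene end with two hydrogens and the formal minus charge. On the other side a double bond links it to C5, which carries one hydrogen and a methyl group. Now the alkyne, `CCC[C:6]#[C:4]C`. Its triple bond sits between C4, which carries a methyl group, and C6, which carries a propyl group. The change as drawn is `C/[N+:3]([CH2-:7])=[CH:5]/C.CCC[C:6]#[C:4]C>>CCC[C:6]1=[C:4](C)[C@H:5](C)[N:3](C)[CH2:7]1`. As drawn, from left to right, this step is a 1,3-dipolar cycloaddition of an azomethine ylide to an alkyne.

Two bonds form, C5-C4 and C7-C6. The methyl-bearing C5 goes to the methyl-bearing C4, and the methylene end C7 goes to C6 with its propyl group. C5-N3 drops to a single bond, and C4-C6 is drawn as a double bond in the product, `CCC[C:6]1=[C:4](C)[C@H:5](C)[N:3](C)[CH2:7]1`. That product has a ring of five atoms, N3, C5, C4, C6 and C7, with methyl groups on N3, C5 and C4 and the propyl group on C6.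

What remains open is how the path runs from these partners to that ring. Unless the sentence names something else, read every energy as electronic energy at B3LYP-D3(BJ)/def2-SVP in the gas phase and every barrier as measured from the complex of the two partners. By bond order is meant the Wiberg bond order in the IAO basis.

The atoms to watch are C5 with C4 and C7 with C6. Once 3% of the stretch of the path in which the bonds change lies behind, the electronic energy at B3LYP-D3(BJ)/def2-SVP in the gas phase has come to 4.6 kcal/mol above the complex of the two partners; C5-C4 measures 2.80 Å (bond order 0.06), C7-C6 measures 2.80 Å (0.07).

Where does the transition state lie? The transition state comes at 31% of the stretch of the path in which the bonds change. How high does it stand? The climb comes to a barrier of 7.7 kcal/mol at B3LYP-D3(BJ)/def2-SVP in the gas phase, in electronic energy, above the complex of the two partners. Beside it stands a barrier of 9.2 kcal/mol at ωB97M-V/def2-TZVP//B3LYP-D3(BJ)/def2-SVP in the gas phase, in electronic energy, above the complex of the two partners.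

How far have the two forming bonds come there? Early or late is judged here by the bond orders: on average the two forming bonds have come 22% of their way at the transition state (early under 40%, late over 60%), which makes it early; the place on the way, in per cent of the stretch, is a second measure. Which of the two has come further? C7-C6 and C5-C4 are about equally far along at the transition state.

Do C5-C4 and C7-C6 change one after the other, or as a pair? Along the path C7-C6 and C5-C4 change together. The path has a single stage.

Now look again at C5 with C4 and C7 with C6, toward the close of the stretch. Once 97% of the stretch of the path in which the bonds change lies behind, the electronic energy at B3LYP-D3(BJ)/def2-SVP in the gas phase has come to 52.6 kcal/mol below the complex of the two partners; C5-C4 measures 1.63 Å (bond order 0.93), C7-C6 measures 1.62 Å (0.95). At 97% of that stretch the path is not yet at its end: the energy there lies 22.5 kcal/mol above the minimum at the product end of the path. The step has a -75.1 kcal/mol reaction energy at B3LYP-D3(BJ)/def2-SVP in the gas phase, in electronic energy, between the minima at the two ends of the path.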